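Begin with the ring of atoms in which the bonds change, and read it from the reaction as drawn: `Clc1ccc([N:6]=[N+:7]=[N-:4])cc1.C[C:8]([N+](=O)[O-])=[CH2:3]>>C[C@:8]1([N+](=O)[O-])[N:4]=[N:7][N:6](c2ccc(Cl)cc2)[CH2:3]1`. As drawn, from left to right, this step is a 1,3-dipolar cycloaddition of an azide to an alkene. Which atoms make up that ring? At the saddle point the reacting atoms form a ring of five: N6, N7, N4, C8 and C3.

What does each molecule bring to it? The azide brings a chain of three nitrogens, N6, N7 and N4. You see N6 bonded to a benzene ring, N7 with a formal plus charge and N4 with a formal minus charge. That benzene ring carries a chlorine para to N6. The alkene brings the other two atoms. C3 is a methylene end, double-bonded to C8, and C8 carries a methyl group and a nitro group.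

Which bonds change? Two new bonds form: N6-C3 joins the nitrogen that carries the aryl group to the methylene end, and N4-C8 joins the terminal nitrogen to the carbon that carries the methyl and nitro groups. C3-C8 drops to a single bond, and N6-N7 drops to a single bond. And N4-N7? You find it drawn as a double bond on both sides of the arrow. The chlorine, the methyl group and the nitro group keep their places, with their own bonds unchanged as drawn.

What is new in the product? It has a ring of five atoms, and the formal charges of the azide are gone. In that ring C8 holds the methyl group and the nitro group, and N6 holds the chlorophenyl group.

Counted from the separated molecules; in this class two molecules meet at the saddle point; all at B3LYP-D3(BJ)/def2-SVP in the gas phase, the geometries and harmonic frequencies too. The energy that vibrations keep at absolute zero, the zero-point energy, differs between starting point and saddle point: that difference is added. A correction of +1.0 kcal/mol leads from 11.6 kcal/mol in electronic energy to 12.6 kcal/mol with zero-point energy. Over 470 counted reactions of the class: a median of +1.1 kcal/mol, +0.9 kcal/mol to +1.4 kcal/mol for four in five. What to try on a further reaction of the class: add 1.1 kcal/mol, allow a margin of 0.3 kcal/mol; at least four cases in five stayed inside that. For this reaction the sum is 12.7 kcal/mol, the computed barrier 12.6 kcal/mol: a gap of 0.1 kcal/mol, inside the margin.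

How often such an estimate holds was counted on some computed cases of the class; for further cases it may hold less often.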